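`O[c:6]1[nH]c[c:8]([NH2:7])[cH:3]1`

Question: how does H7 travel from the amino nitrogen N7 to the ring carbon C3 in `[NH2:7][c:8]1c[nH][c:6](O)[cH:3]1`, how high is the barrier, and where on the path does the transition state lie?

The reactant is a five-membered ring with one ring nitrogen. C6 carries the hydroxy group and is bonded to that ring nitrogen. C8 carries the exocyclic amino group, whose nitrogen is N7. C3 lies between C6 and C8 and bears one hydrogen of its own. With labels the step is `O[c:6]1[nH]c[c:8]([NH2:7])[cH:3]1>>O[C+:6]1NC=[C:8]([NH-:7])[CH2:3]1`. N7-H7 breaks and C3-H7 forms. In the product `[NH-:7][C:8]1=CN[C+:6](O)[CH2:3]1` C3 holds two hydrogens, N7 is drawn with a negative formal charge and C6 with a positive one, next to the oxygen and the ring nitrogen.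

From the structures alone, the forecaster reasoned that the product should lie well above the reactant, since it would have separated charges and a ring whose cyclic conjugation would be gone. It reasoned that a hydrogen moving between atoms joined through only one further atom would have to pass a costly cyclic arrangement, and that the cost of separating the charges would come on top of it. A very high barrier was therefore expected. The forecaster argued that so unfavourable a step should have a late transition state, and that N7-H7 would change before C3-H7. It expected no intermediate and no second event after the crest, so the path should run in one stage.

Now the calculation. Two conventions come in beforehand: barriers are counted from the minimum at the reactant end of the path; unless something else is named they are given in electronic energy, in the gas phase, at B3LYP-D3(BJ)/def2-SVP, and by bond order is meant the Wiberg bond order in the IAO basis.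

The place to look is H7 and its two partners, N7 and C3. Near the start of the bond changes, 3% into the stretch of the path in which the bonds change, the electronic energy at B3LYP-D3(BJ)/def2-SVP in the gas phase stands at 43.9 kcal/mol above the minimum at the reactant end of the path; C3-H7 is 1.90 Å long (bond order 0.04), N7-H7 is 1.03 Å long (0.85).

What is the height of the crest? The path passes over a barrier of 83.9 kcal/mol in electronic energy above the minimum at the reactant end of the path at B3LYP-D3(BJ)/def2-SVP in the gas phase. A single-point energy on the same geometries yields a barrier of 87.0 kcal/mol in electronic energy above the minimum at the reactant end of the path at ωB97M-V/def2-TZVP//B3LYP-D3(BJ)/def2-SVP in the gas phase. As for that height, the blind forecast of 65.0 kcal/mol for the barrier in electronic energy above the minimum at the reactant end of the path at B3LYP-D3(BJ)/def2-SVP in the gas phase was 18.9 kcal/mol too low.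

Where does the crest stand among the bond changes? In the calculation the transition state comes at 54% of the stretch of the path in which the bonds change. On this position, the blind forecast that the transition state would be late does not hold: judged by how far the bond changes have come, the transition state is central.

Do the two bonds to H7 change one by one? The midpoints are these: N7-H7 is half changed at 48% of the stretch of the path in which the bonds change, and C3-H7 is half changed at 53% of that stretch. The blind forecast that N7-H7 would change before C3-H7 along the path stays open: the calculation does not settle it.

Beyond the crest the same two distances are again what to watch. On the product side, 76% into the stretch of the path in which the bonds change, the electronic energy at B3LYP-D3(BJ)/def2-SVP in the gas phase stands at 75.3 kcal/mol above the minimum at the reactant end of the path; C3-H7 is 1.21 Å long (bond order 0.73), N7-H7 is 1.66 Å long (0.15).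

The shape of the whole path remains: the blind forecast that the path would run in one stage holds: the path runs in one stage.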